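I start from the drawing alone: `C1CC1[N+:8](=[CH2:1])[O-:6].C[C:3](C)=[CH:9]OC(F)(F)F>>C[C:3]1(C)[CH2:1][N:8](C2CC2)[O:6][C@@H:9]1OC(F)(F)F`. Partner A is `[CH2:1]=[N+:8]([O-:6])C1CC1`, which bears C1, O6 and N8, and partner B is `C[C:3](C)=[CH:9]OC(F)(F)F`, which bears C3 and C9. C1 is an unsubstituted methylene, double-bonded to N8. N8 carries a formal positive charge, the cyclopropyl ring and O6. O6 carries the formal negative charge. On the other side, C3 bears two methyl groups, and C9 bears one hydrogen and the trifluoromethoxy group. C3 and C9 are joined by a double bond.

The step drawn here, read from left to right, is a 1,3-dipolar cycloaddition of a nitrone to an alkene.

Now the bookkeeping. C1-C3 forms. O6-C9 forms. Those two new bonds close a ring of five atoms: C1, C3, C9, O6 and N8. C1-N8 drops to a single bond. C3-C9 drops to a single bond. That much I can commit to from the drawing.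

The forecaster reasoned that C1 would be the electron-poor end of the dipole. It reasoned that C1-C3 would therefore be the bond further along at the transition state. The forecaster expected O6-C9 to stay longer, since it took that bond to join two electron-rich ends, probably a mistake for C9, as the electron-rich end of an enol ether is normally the carbon away from the oxygen, here C3. The forecaster thought partner B should be reactive toward a nitrone carbon with no substituent. It expected the trifluoromethoxy group to work against that, and it expected the two methyl groups on C3 to get in the way.

Now I go to the saddle point. The optimised structure has lengths of 2.13 Å for C1-C3 and 2.13 Å for O6-C9 at the transition state. I check C1-C3 on its own. The forecast of 2.15 Å for C1-C3 turned out 0.02 Å too long, which counts as a hit. O6-C9 gets its turn next: the forecast of 2.35 Å for O6-C9 turned out 0.22 Å too long.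

How far has each bond come? The charges are IAO charges and the bond orders are of Wiberg's kind, in the IAO basis, at B3LYP-D3(BJ)/def2-SVP. At the saddle point I read a bond order of 0.42 for C1-C3 at the transition state and a bond order of 0.34 for O6-C9. C1-C3 stands at 43% of its change in bond order, and O6-C9 stands at 32% of its change in bond order. I also read a bond order of 1.34 for C1-N8, a bond order of 1.41 for C3-C9 and a bond order of 1.21 for N8-O6. On the sequence of the two new bonds, the blind forecast that C1-C3 would be further along than O6-C9 at the transition state has the numbers leaning in its favour: they put C1-C3 ahead in bond order, though not by enough on every measure for a firm call. The two forming bonds have made 37% of their change in bond order on average at the transition state. I place the saddle point on the path with that. This is an early transition state. The path runs in one stage.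

How high is the climb? Unless the sentence names something else, read every energy as electronic energy at ωB97M-V/def2-TZVP on geometries from B3LYP-D3(BJ)/def2-SVP in the gas phase and every barrier as measured from the complex of the two partners. The calculation gives a 22.4 kcal/mol barrier above the complex of the two partners, in electronic energy at ωB97M-V/def2-TZVP//B3LYP-D3(BJ)/def2-SVP in the gas phase. The blind forecast of 14.5 kcal/mol for the barrier in electronic energy above the complex of the two partners at ωB97M-V/def2-TZVP//B3LYP-D3(BJ)/def2-SVP in the gas phase turned out 7.9 kcal/mol too low.

What does it cost to bend each partner into shape? The electronic distortion energy of partner A at B3LYP-D3(BJ)/def2-SVP in the gas phase, 15.4 kcal/mol, and that of partner B, 15.3 kcal/mol, are about the same. Against that cost stands an electronic interaction energy of -19.4 kcal/mol between the two distorted partners at the transition state at B3LYP-D3(BJ)/def2-SVP in the gas phase.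

Where does the step end? The path closes with a reaction energy that comes to -33.4 kcal/mol between the minima at the two ends of the path, in electronic energy at ωB97M-V/def2-TZVP//B3LYP-D3(BJ)/def2-SVP in the gas phase.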